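`CC(C)(C)/[CH:7]=[CH:1]\[CH2:2][SiH3:4]`

A: Si4-C7 has to form and Si4-C2 has to break, and the step as drawn is `CC(C)(C)/[CH:7]=[CH:1]\[CH2:2][SiH3:4]>>CC(C)(C)[C@@H:7]([CH:1]=[CH2:2])[SiH3:4]`.

B: What do the drawn structures put around those atoms?

A: On the left, the silyl group is bonded to the methylene carbon C2. C2 is bonded to C1, and C1 carries a double bond to C7, which bears the tert-butyl group. On the right, the silyl group is bonded to C7, beside the tert-butyl group, and C1 and C2 make up a vinyl group.

B: Does the carbon chain stay as it is?

A: The three atoms C2, C1 and C7 stay joined as a chain, but the double bond moves. C1-C7 drops to a single bond, and C2-C1 rises to a double bond.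

B: Does any hydrogen change place?

A: None does in the drawing: C2 keeps two hydrogens, C1 and C7 keep one each, and Si4 keeps three. Left and right are isomers, and C7 is a stereocentre on the right. The step drawn here, read from left to right, is a 1,3-silyl shift of an allylsilane.

B: Let us go along the path, then.

A: For the numbers, the level is B3LYP-D3(BJ)/def2-SVP in the gas phase and the energies are given in electronic energy, unless something else is named; a barrier is counted from the minimum at the reactant end of the path. The charges are IAO charges and the bond orders are of Wiberg's kind, in the IAO basis.

B: Where do Si4, C7 and C2 stand at the opening of the stretch in which the bonds change, and at what energy?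

A: At 2% of the stretch of the path in which the bonds change the electronic energy at B3LYP-D3(BJ)/def2-SVP in the gas phase is 20.9 kcal/mol above the minimum at the reactant end of the path, with Si4-C7 at 2.79 Å (bond order 0.05), Si4-C2 at 1.93 Å (0.83).

B: Where along that stretch does the transition state lie?

A: The transition state comes at 46% of the stretch of the path in which the bonds change.

B: And how is it placed in terms of the bond changes?

A: Judged by how far the bond changes have come, the transition state is central. The path has a single stage.

B: How high is that saddle point?

A: Computed, the climb comes out as a barrier of 52.1 kcal/mol in electronic energy above the minimum at the reactant end of the path at B3LYP-D3(BJ)/def2-SVP in the gas phase. Right beside it stands a barrier of 50.1 kcal/mol in electronic energy above the minimum at the reactant end of the path at ωB97M-V/def2-TZVP//B3LYP-D3(BJ)/def2-SVP in the gas phase.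

B: What do Si4-C7 and Si4-C2 look like near the close of the stretch?

A: At 97% of the stretch of the path in which the bonds change the electronic energy at B3LYP-D3(BJ)/def2-SVP in the gas phase is 17.2 kcal/mol above the minimum at the reactant end of the path, with Si4-C7 at 1.97 Å (bond order 0.85), Si4-C2 at 2.83 Å (0.05). At 97% of that stretch the path is not yet at its end: the energy there lies 14.6 kcal/mol above the minimum at the product end of the path. The calculation gives a reaction energy of 2.6 kcal/mol in electronic energy between the minima at the two ends of the path at B3LYP-D3(BJ)/def2-SVP in the gas phase.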